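`C1(O)=C[C@@]2([C@@H]3C(C(C2=CC1=O)=O)=Cc1c(cc(c([c:4]1)OC[CH:1]=[CH2:3])O)O[C@H]3c1cc(O)c(cc1)O)/C=C/C(O)=O`

Which bonds have to be made and which broken among C1, C3 and C4? The drawn step answers that: `C1(O)=C[C@@]2([C@@H]3C(C(C2=CC1=O)=O)=Cc1c(cc(c([c:4]1)OC[CH:1]=[CH2:3])O)O[C@H]3c1cc(O)c(cc1)O)/C=C/C(O)=O>>C1C(C(O)=C[C@]2(/C=C/C(=O)O)[C@@H]3C(C(C=12)=O)=Cc1[c:4]2c(OC[C@H:1]2[CH2:3])c(O)cc1O[C@H]3c1cc(O)c(cc1)O)=O`. C1-C4 forms as a new bond, and C3-C1 turns into a single bond; no bond is drawn as breaking outright. What sits at the reacting atoms? In the reactant, C4 is a ring carbon that bears no hydrogen and carries the unpaired electron. One neighbour of C4 bears the allyl ether oxygen, and the other bears the methine carbon of a ring double bond. C1 is the inner alkene carbon of the allyl group, bonded to the methylene on that oxygen, and C3 is the terminal methylene. In the product, C3 is a methylene carbon with the unpaired electron, bonded to C1 alone. The step is an attack of an aryl radical on an allyl group that makes a five-membered ring.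

What has to be known about the transition state? How close must C1 and C4 come, and how much of the double bond between C3 and C1 has been given up there? The calculation locates C1-C4 at 2.35 Å in the transition state, beside C3-C1 of length 1.34 Å at the transition state. Each length needs its neighbours for comparison. For the second bond, there stands C3-C1 at 1.32 Å at the reactant end of the path, against C3-C1 at 1.48 Å at the path's end. The new bond appears as C1-C4 at 1.52 Å in the path's last minimum.

Then the energy: how high is the climb, and where does the step come out? The energies and geometries were computed with a neural network potential named OrbMol v2. Throughout, barriers count from the path's first minimum, as gas-phase free energy (Grimme's treatment of low modes, 1 atm and 298 K). The closure has a barrier of 2.7 kcal/mol. For the balance of the step, the calculation arrives at a reaction energy that comes to -31.4 kcal/mol from start to end of the path. The barrier is that of one initial conformer. The potential was built to copy ωB97M-V with def2-TZVPD.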